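On seeing `COC(=O)[C:10]1=[C:4](C(F)(F)F)[O:7][C:8](=[O:5])[C:1]1=[O:2]>>COC(=O)[C:10]([C:4](C(F)(F)F)=[O:7])=[C:1]=[O:2].[C-:8]#[O+:5]`, the forecaster thought of a ring with two carbonyls side by side that would give up one of them as carbon monoxide. As drawn, from left to right, this step is a loss of carbon monoxide from a furan-2,3-dione to an alpha-oxoketene.

Let me read the drawing with you. The ring has five atoms, one of them an oxygen. What sits on it? C10 carries the ester group, C4 carries the trifluoromethyl group, and C1 and C8 are the two ring carbonyl carbons. C8 is bonded to both O7 and C1, and O5 is its carbonyl oxygen. Which bonds go? O7-C8 breaks and C8-C1 breaks, and C8 leaves with O5 as carbon monoxide. What remains opens up: O7-C4 rises to a double bond, C1-C10 rises to a double bond, and C10-C4 drops to a single bond, while in the leaving unit C8-O5 rises to a triple bond. C1 ends in the ketene unit, and C4 ends as a ketone carbon beside the trifluoromethyl group.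

Which of the two breaking bonds should stretch further? The forecaster reasoned that the bond between the two carbonyl carbons would be the weaker one. C8-C1 should therefore be the stretched bond at the transition state. O7-C8 should lag behind it, since lone-pair donation from the oxygen into the departing carbonyl would give that bond some support.

And the climb? The forecaster argued that the release of a very stable small molecule would drive the step. It reasoned that the ester and trifluoromethyl groups would withdraw electron density and stabilize the opening fragment. It expected those groups to hold the barrier down.

Where should the saddle point lie on the path? The forecaster concluded that one bond far along and the other not would make the transition state central.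

Now you can turn to the calculation. The level is ωB97M-V/def2-TZVP//B3LYP-D3(BJ)/def2-SVP in the gas phase and the energies are given in free energy (harmonic, 1 atm), unless something else is named; a barrier is counted from the reactant at its lowest located minimum. How high is the climb, and how does the figure vary from one method to the next? With the saddle point and the minima on both sides kept as optimised at B3LYP-D3(BJ)/def2-SVP, the barrier in free energy (harmonic, 1 atm) above the reactant at its lowest located minimum in the gas phase comes to 21.0 kcal/mol at B3LYP-D3(BJ)/def2-SVP, 19.9 kcal/mol at B3LYP-D3(BJ)/6-31G(d), 22.5 kcal/mol at M06-2X/6-31G(d), 23.0 kcal/mol at ωB97X-D/def2-TZVP and 20.7 kcal/mol at ωB97M-V/def2-TZVP. The blind forecast of 27.0 kcal/mol for the barrier in free energy (harmonic, 1 atm) above the reactant at its lowest located minimum at ωB97M-V/def2-TZVP//B3LYP-D3(BJ)/def2-SVP in the gas phase lies 6.3 kcal/mol over the calculated value. The step as a whole comes with a reaction energy in free energy (harmonic, 1 atm) between the separate, relaxed molecules of the two sides at ωB97M-V/def2-TZVP//B3LYP-D3(BJ)/def2-SVP in the gas phase that comes to -8.4 kcal/mol.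

Now take the two ring bonds that break. The optimised path has an O7-C8 distance of 1.41 Å at the reactant end of the path and then an O7-C8 distance of 2.09 Å at the transition state. The forecast of 1.55 Å for O7-C8 is 0.54 Å shorter than the calculated value. On the carbon-carbon bond you read a C8-C1 distance of 1.56 Å at the reactant end of the path and then a C8-C1 distance of 2.04 Å at the transition state. The forecast of 2.05 Å for C8-C1 is 0.01 Å longer than the calculated value and counts as a hit.

Next come bond orders and charges. The bond orders are of Wiberg's kind, in the IAO basis and the charges are IAO charges, at B3LYP-D3(BJ)/def2-SVP. At the transition state you find a bond order of 0.22 for O7-C8 at the transition state and a bond order of 0.39 for C8-C1. In the opening fragment the calculation has a bond order of 1.65 for O7-C4 and a bond order of 1.34 for C1-C10, with a bond order of 1.19 for C10-C4. The leaving unit shows a bond order of 2.42 for C8-O5.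

What about the charges? The path takes you from C8 with a charge of 0.47 e at the reactant end of the path to C8 with a charge of 0.29 e at the transition state. It also takes you from O7 with a charge of -0.28 e at the reactant end of the path to O7 with a charge of -0.37 e at the transition state. The third atom to watch goes from C1 with a charge of 0.31 e at the reactant end of the path to C1 with a charge of 0.44 e at the transition state.

How do the two breaking bonds compare in progress? The path has a single stage. O7-C8 has made 77% of its change in bond order at the transition state, and C8-C1 has made 56% of its change in bond order. Along the path C8-C1 lags behind O7-C8. The blind forecast that O7-C8 would be the one to lag does not hold. On average the two breaking bonds stand at 67% of their change in bond order at the transition state. Where does all this put the saddle point? The blind forecast that the transition state would be central does not hold: this is a late transition state.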